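`C[C:7](N)([NH2:6])[CH:4](O)[CH:5](O)[CH2:1]O`

On seeing the structures, the forecaster thought of a retro-ene process with one further carbon-carbon bond to cleave. The forecaster reasoned that three bonds would be weakened at once while only one bond to hydrogen is made. It reasoned that the two new double bonds would be only partly developed at the saddle point, so the compensation should be incomplete. The amino group and the hydroxyl groups were expected to give some help. The forecaster argued that three molecules made from one should lie above the reactant in electronic energy, so the transition state should resemble the products. On the geometry, the forecaster expected a well stretched bond between C5 and C1, and it expected the bond from N6 to H6 to be considerably lengthened. For the barrier, the forecaster expected a value above that of a simple retro-ene reaction.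

The drawn structures fix the bookkeeping. The reactant is `C[C:7](N)([NH2:6])[CH:4](O)[CH:5](O)[CH2:1]O`, and the products are `[H]/[N:6]=[C:7](\C)N`, `O/[CH:5]=[CH:4]\O` and `O[CH3:1]`. C7 carries a methyl group and two amino groups, one of which holds N6 and H6. C4 and C5 each carry a hydroxyl group, and C1 is the terminal carbon with its own hydroxyl group. Between reactant and products, N6-H6 breaks, C7-C4 breaks, C5-C1 breaks and C1-H6 forms. C7-N6 rises to a double bond, and C4-C5 rises to a double bond. The atoms H6, N6, C7, C4, C5 and C1 form a ring of six atoms at the transition state.

For the geometry of that ring the calculation gives 1.74 Å for C1-H6 and 1.08 Å for N6-H6 and 2.18 Å for C7-C4 and 2.45 Å for C5-C1 at the transition state. As to what the further numbers mean, the charges are IAO charges and the bond orders are of Wiberg's kind, in the IAO basis, at B3LYP-D3(BJ)/def2-SVP on the data set's geometries. In the carbon skeleton the calculation finds C7-C4 with a bond order of 0.34 at the transition state and C5-C1 with a bond order of 0.34. On their share of change: C7-C4 has made 64% of its change in bond order, and C5-C1 has made 66% of its change in bond order. Around the hydrogen the calculation finds N6-H6 with a bond order of 0.72 and C1-H6 with a bond order of 0.18. On these the calculation says that N6-H6 has made 22% of its change in bond order, and C1-H6 has made 19% of its change in bond order. The skeleton and the hydrogen can be set side by side: at the transition state, N6-H6 is less advanced than C5-C1, and C7-C4 is further along than C1-H6 at the transition state. The bonds that gain order are found as C7-N6 with a bond order of 1.28 at the transition state and C4-C5 with a bond order of 1.38. The charges at the two ends of the hydrogen transfer are -0.34 e on C1 and -0.47 e on N6. Over the whole ring, on average the four forming and breaking bonds stand at 42% of their change in bond order, and the calculation gives a synchronicity of 0.65 at the transition state.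

The question of height comes next, and for it energies are given in electronic energy at B3LYP-D3/TZVP in the gas phase, unless something else is named, and a barrier is counted from the reactant as the data set optimised it on its own. Bond orders and charges are ours, at B3LYP-D3(BJ)/def2-SVP on the geometries of the RGD1 data set; the energies are that set's own, at B3LYP-D3/TZVP; the set assigned the saddle point to this reaction with a trained classifier, and it reports no path followed from it at a DFT level. The calculation gives a barrier in electronic energy at B3LYP-D3/TZVP in the gas phase (above the reactant as the data set optimised it on its own) that comes to 95.2 kcal/mol. For the balance of the two sides it gives a 39.9 kcal/mol reaction energy in electronic energy at B3LYP-D3/TZVP in the gas phase (between the molecules of the two sides, each as the data set optimised it on its own). For the back reaction it gives a reverse barrier in electronic energy at B3LYP-D3/TZVP in the gas phase (above the separate products, each as the data set optimised it on its own) that comes to 55.3 kcal/mol.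

On the look of the transition state: the blind forecast that the transition state would be late does not hold: the transition state is central. On the bond from nitrogen to hydrogen: the blind forecast of 1.40 Å for N6-H6 at the transition state came out 0.32 Å too long. On the bond to the terminal carbon: the forecast of 2.15 Å for C5-C1 came out 0.30 Å too short. On the height: the blind forecast of 58.0 kcal/mol for the barrier in electronic energy at B3LYP-D3/TZVP in the gas phase (above the reactant as the data set optimised it on its own) came out 37.2 kcal/mol too low.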